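Before any number is trusted, look at what the drawing alone says. In the diene `[CH2:9]=[CH:3][C:1](=[CH2:7])OC` a methoxy group sits on C1, the inner carbon that carries the methylene end C7; C1 is joined to C3, and C3 carries the other methylene end, C9. In the partner `[CH2:2]=[CH:5]C=O` an aldehyde group sits on C5, and C2 is a bare methylene end. With labels the step is `CO[C:1]([CH:3]=[CH2:9])=[CH2:7].O=C[CH:5]=[CH2:2]>>CO[C:1]1=[CH:3][CH2:9][C@H:5](C=O)[CH2:2][CH2:7]1`.

What has to happen to reach `CO[C:1]1=[CH:3][CH2:9][C@H:5](C=O)[CH2:2][CH2:7]1`? C9-C5 forms and C7-C2 forms, so a ring of six carbons closes. C3-C1 rises to a double bond. C9-C3 drops to a single bond, C1-C7 drops to a single bond, and C5-C2 drops to a single bond. In the product the aldehyde group stands on C5 and the methoxy group on C1, at opposite positions of the new ring. At the saddle point the reacting atoms form a ring of six atoms; the diene is s-cis and the approach is exo. The saddle point and the minima on both sides were optimised at B3LYP-D3(BJ)/def2-SVP in the gas phase; every other level is a single point on those geometries.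

How high is the barrier, and how does its value depend on the level that is asked? A convention is needed before that can be answered: barriers are counted from the separated molecules; unless something else is named they are given in electronic energy, in the gas phase, at B3LYP-D3(BJ)/def2-SVP.

At the geometry's own level the climb comes out as a 10.0 kcal/mol barrier in electronic energy above the separated molecules at B3LYP-D3(BJ)/def2-SVP in the gas phase. What does the same functional and basis set say once the dispersion term is left out? On those geometries the answer is a 17.8 kcal/mol barrier in electronic energy above the separated molecules at B3LYP/def2-SVP//B3LYP-D3(BJ)/def2-SVP in the gas phase. What of the other basis set? There the calculation finds a 9.2 kcal/mol barrier in electronic energy above the separated molecules at B3LYP-D3(BJ)/6-31G(d)//B3LYP-D3(BJ)/def2-SVP in the gas phase. Next in line stands a 15.3 kcal/mol barrier in electronic energy above the separated molecules at M06-2X/6-311+G(d,p)//B3LYP-D3(BJ)/def2-SVP in the gas phase. Then comes a 7.9 kcal/mol barrier in electronic energy above the separated molecules at PBE0-D3(BJ)/def2-SVP//B3LYP-D3(BJ)/def2-SVP in the gas phase. The remaining level returns a 13.9 kcal/mol barrier in electronic energy above the separated molecules at ωB97X-D/def2-SVP//B3LYP-D3(BJ)/def2-SVP in the gas phase.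

What is released once the ring is closed? The geometry's own level has a reaction energy of -45.2 kcal/mol in electronic energy between the separate, relaxed molecules of the two sides at B3LYP-D3(BJ)/def2-SVP in the gas phase. With the dispersion term left out, the value is a reaction energy of -38.6 kcal/mol in electronic energy between the separate, relaxed molecules of the two sides at B3LYP/def2-SVP//B3LYP-D3(BJ)/def2-SVP in the gas phase. The other basis set yields a reaction energy of -45.1 kcal/mol in electronic energy between the separate, relaxed molecules of the two sides at B3LYP-D3(BJ)/6-31G(d)//B3LYP-D3(BJ)/def2-SVP in the gas phase. The three remaining levels show, in turn, a reaction energy of -45.7 kcal/mol in electronic energy between the separate, relaxed molecules of the two sides at M06-2X/6-311+G(d,p)//B3LYP-D3(BJ)/def2-SVP in the gas phase, a reaction energy of -55.8 kcal/mol in electronic energy between the separate, relaxed molecules of the two sides at PBE0-D3(BJ)/def2-SVP//B3LYP-D3(BJ)/def2-SVP in the gas phase and a reaction energy of -53.1 kcal/mol in electronic energy between the separate, relaxed molecules of the two sides at ωB97X-D/def2-SVP//B3LYP-D3(BJ)/def2-SVP in the gas phase.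

Now the sceptic's real question: which way, and by how much, does each barrier differ from that of the geometry's own level? As for dispersion, at B3LYP-D3(BJ)/def2-SVP, in electronic energy, the D3(BJ) dispersion term lowers the barrier, counted from the separated molecules, by 7.7 kcal/mol. In electronic energy in the gas phase, the change from B3LYP-D3(BJ)/def2-SVP to B3LYP-D3(BJ)/6-31G(d)//B3LYP-D3(BJ)/def2-SVP moves the barrier, counted from the separated molecules, by 0.8 kcal/mol, which counts as about the same. In electronic energy in the gas phase, the change from B3LYP-D3(BJ)/def2-SVP to M06-2X/6-311+G(d,p)//B3LYP-D3(BJ)/def2-SVP raises the barrier, counted from the separated molecules, by 5.3 kcal/mol. In electronic energy in the gas phase, the change from B3LYP-D3(BJ)/def2-SVP to PBE0-D3(BJ)/def2-SVP//B3LYP-D3(BJ)/def2-SVP lowers the barrier, counted from the separated molecules, by 2.1 kcal/mol. In electronic energy in the gas phase, the change from B3LYP-D3(BJ)/def2-SVP to ωB97X-D/def2-SVP//B3LYP-D3(BJ)/def2-SVP raises the barrier, counted from the separated molecules, by 3.8 kcal/mol.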